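At the reactant end of the path nothing has changed yet, and two molecules lie side by side. One is `C[C:5](C)=[CH:4]N`: C5 carries two methyl groups and is joined by a double bond to C4, which carries an amino group and one hydrogen. The other is `C[NH:6][CH2:3][OH:8]`: the methylene carbon C3 stands between the methylamino nitrogen N6 and the hydroxyl oxygen O8, and O8 holds H8.

What has to happen can be read from the products, `[O:8]=[CH2:3]` and `C[CH:5](C)[CH:4](N)[NH:6]C`. H8-C5 forms and N6-C4 forms. O8-H8 breaks and C3-N6 breaks. C5-C4 drops to a single bond, and C3-O8 rises to a double bond. The reacting atoms are H8, C5, C4, N6, C3 and O8, and at the transition state they close a ring of six atoms.

Several things are open. Does the hydrogen leave O8 as it arrives at C5, or is there a gap between the two events? Where on the path does the transition state lie? How high is it? And when does N6 let go of C3?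

Two conventions come in here. For all that concerns bonds, the charges are IAO charges and the bond orders are of Wiberg's kind, in the IAO basis. For the energies, barriers are counted from the complex of the two partners; unless something else is named they are given in electronic energy, in the gas phase, at B3LYP-D3(BJ)/def2-SVP.

The hydrogen is the thing to ask about at the start, with one bond to give up and one to make. The calculation finds that along the path O8-H8 and H8-C5 change together.

Where is the top of the path? In the computed profile the transition state lies at 21% of the stretch of the path in which the bonds change.

How high is that top? The climb comes out as a 40.8 kcal/mol barrier in electronic energy above the complex of the two partners at B3LYP-D3(BJ)/def2-SVP in the gas phase. A single-point energy on the same geometry yields a 44.7 kcal/mol barrier in electronic energy above the complex of the two partners at ωB97M-V/def2-TZVP//B3LYP-D3(BJ)/def2-SVP in the gas phase.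

What does the six-membered ring look like just beyond the top? The things to look at are the place of H8 between O8 and C5, the distance from N6 to C4, and the link from N6 to C3. Here, at 25% of the stretch of the path in which the bonds change the electronic energy at B3LYP-D3(BJ)/def2-SVP in the gas phase is 40.3 kcal/mol above the complex of the two partners, with H8-C5 at 1.16 Å (bond order 0.69), N6-C4 at 2.09 Å (0.43), O8-H8 at 1.54 Å (0.19), C3-N6 at 1.54 Å (0.84).

That leaves the nitrogen, which has to change its partner from C3 to C4. How do its two bonds stand in sequence? The answer of the calculation is that along the path N6-C4 changes before C3-N6.

The hydrogen transfer can be set against the same bond. Where does the loss of C3-N6 stand relative to the arrival of H8 at C5? On this point along the path C3-N6 lags behind H8-C5.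

Is there a resting place anywhere between the two ends? As computed, the path has a single stage.

The point to inspect next lies toward the product end. There the question is what remains between C3 and N6, and how N6 and C4 stand, as the fragment of C3 and O8 is set free: at 75% of the stretch of the path in which the bonds change the electronic energy at B3LYP-D3(BJ)/def2-SVP in the gas phase is 17.6 kcal/mol above the complex of the two partners, with H8-C5 at 1.09 Å (bond order 0.88), N6-C4 at 1.51 Å (0.92), O8-H8 at 1.92 Å (0.04), C3-N6 at 2.01 Å (0.34).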